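`Clc1ccc(/[CH:2]=[S+:6]/[O-:3])cc1.c1cc([C:9]#[CH:8])co1>>Clc1ccc([C@@H:2]2[S:6][O:3][C:9](c3ccoc3)=[CH:8]2)cc1`

`Clc1ccc(/[CH:2]=[S+:6]/[O-:3])cc1.FC(F)(F)[C:9]#[CH:8]>>FC(F)(F)[C:9]1=[CH:8][C@H:2](c2ccc(Cl)cc2)[S:6][O:3]1`

One class holds both reactions shown: taken from left to right as drawn, either one is a 1,3-dipolar cycloaddition of a sulfine (a thiocarbonyl oxide) to an alkyne.

The single change between the two structures is the group on C9: a 3-furyl ring in the 3-furyl member, a trifluoromethyl group in the trifluoromethyl member. Left-hand side, both members: the same sulfine, with a para-chlorophenyl group and a hydrogen on C2, C2 double-bonded to S6, and S6 joined to O3, S6 carrying the positive formal charge and O3 the negative one. Its partner is a terminal alkyne, C8 being the end that carries hydrogen and C9 the carbon that carries the group. Right-hand side, both members: one ring of five atoms, running C2, S6, O3, C9, C8 and back to C2. The right-hand side has two bonds that the left-hand side lacks: C2-C8 forms, and O3-C9 forms. C2-S6 drops to a single bond. C8-C9 is triple on the left-hand side and double on the right-hand side. No link between labelled atoms is gone entirely; the formal charges on S6 and O3 are gone. Where the group sits: directly on C9 on each side, so on an atom whose bonds change. On the left-hand side C9 is an alkyne carbon; on the right-hand side it is the ring carbon bonded to O3 and double-bonded to C8. The group's own atoms stand outside the ring.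

The same structures, those optimised at B3LYP-D3(BJ)/def2-SVP, are used at both levels; a reaction energy is, for both members, the difference between the separate, relaxed molecules of the two sides, left-hand side subtracted from right-hand side; lower means further towards the negative; at 1.0 kcal/mol or less apart, two reaction energies are too close to call; the four reaction energies are electronic energies, computed for the gas phase.

The 3-furyl member's reaction energy at B3LYP-D3(BJ)/def2-SVP amounts to -62.8 kcal/mol, the trifluoromethyl member's to -65.6 kcal/mol: a difference of 2.8 kcal/mol, and the trifluoromethyl member lies lower.

The 3-furyl member has a reaction energy of -53.8 kcal/mol at ωB97M-V/def2-TZVP, the trifluoromethyl member one of -56.2 kcal/mol, so that the trifluoromethyl member lies 2.4 kcal/mol lower.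

The difference, the trifluoromethyl member's reaction energy less the 3-furyl member's, is itself a reaction energy: that of a formal exchange, the trifluoromethyl member's reaction run forwards and the 3-furyl member's run backwards.

The step from B3LYP-D3(BJ)/def2-SVP to ωB97M-V/def2-TZVP changes the reaction energy of the 3-furyl member by +9.0 kcal/mol and that of the trifluoromethyl member by +9.4 kcal/mol: the difference goes from -2.8 kcal/mol to -2.4 kcal/mol, a change of 0.4 kcal/mol.

The count for this class covers 566 pairs built from 461 reactions: a pair's difference changes by a median of 0.6 kcal/mol, against 11.6 kcal/mol for a reaction energy alone, both as sizes; in eight pairs out of ten the change is 1.8 kcal/mol or less; for the 435 pairs that can be ranked at B3LYP-D3(BJ)/def2-SVP, the ranking at ωB97M-V/def2-TZVP is the same in 374, reversed in none and too close to call in 61; this pair is part of that count.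

For a pair of the class that was not counted, carry the difference at B3LYP-D3(BJ)/def2-SVP over unchanged; eight times out of ten the difference at ωB97M-V/def2-TZVP lies within 1.8 kcal/mol of that; in 374 of the 435 ranked pairs the lower member stays the same; single reaction energies are shifted at least twice as much, 11.6 kcal/mol against 0.6 kcal/mol in the median; whether either level is right in itself, these counts do not say.

The rule, applied to this pair, misses by 0.4 kcal/mol, within the 1.8 kcal/mol allowed; at B3LYP-D3(BJ)/def2-SVP as at ωB97M-V/def2-TZVP, the lower reaction energy belongs to the trifluoromethyl member.

How often such an estimate holds was counted on some computed cases of the class; for further cases it may hold less often.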